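Let us start with the bonds, taken from the labelled reaction `[H]/[N:5]=[C:4](\C#N)[O:8][CH2:3][CH3:7]>>[CH2:7]=[CH2:3].N#C[C:4]([NH2:5])=[O:8]`. Look at the ethyl group of `[H]/[N:5]=[C:4](\C#N)[O:8][CH2:3][CH3:7]`. The bond N5-H7 forms. The bond C7-H7 breaks, and C3-O8 breaks as well. What is left of the ethyl group? C7-C3 rises to a double bond, and that gives you `[CH2:7]=[CH2:3]`. On the other fragment O8-C4 rises to a double bond and C4-N5 drops to a single bond, which leaves `N#C[C:4]([NH2:5])=[O:8]`. You can follow the atoms round with your finger: H7, C7, C3, O8, C4, N5 and back to H7. At the saddle point the reacting atoms form a ring of six atoms.

Now to the energies, and here you need to know how the work was set up. The saddle point and the minima on both sides of it were optimised at B3LYP-D3(BJ)/def2-SVP; every other level you will hear about is a single point on those structures. A convention comes with that: what follows is electronic energy at B3LYP-D3(BJ)/def2-SVP in the gas phase wherever nothing else is named, with each barrier counted from the minimum at the reactant end of the path.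

How high is the climb to this saddle point? At the geometry's own level the calculation finds a barrier of 42.8 kcal/mol in electronic energy above the minimum at the reactant end of the path at B3LYP-D3(BJ)/def2-SVP in the gas phase. And where does the path end? The same calculation comes with a reaction energy in electronic energy between the minima at the two ends of the path at B3LYP-D3(BJ)/def2-SVP in the gas phase that comes to 3.7 kcal/mol.

What do you get once the dispersion term is left out of the level's name? You get a barrier of 43.4 kcal/mol in electronic energy above the minimum at the reactant end of the path at B3LYP/def2-SVP//B3LYP-D3(BJ)/def2-SVP in the gas phase. As for the shift, set against B3LYP-D3(BJ)/def2-SVP, B3LYP/def2-SVP//B3LYP-D3(BJ)/def2-SVP moves the barrier, counted from the minimum at the reactant end of the path, by 0.6 kcal/mol, which counts as about the same, both in electronic energy in the gas phase. For the two ends of the path this level yields a reaction energy in electronic energy between the minima at the two ends of the path at B3LYP/def2-SVP//B3LYP-D3(BJ)/def2-SVP in the gas phase that comes to 2.7 kcal/mol.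

One level remains, with another name in both of its parts. What does it make of the same saddle point? Its answer is a barrier of 47.2 kcal/mol in electronic energy above the minimum at the reactant end of the path at ωB97M-V/def2-TZVP//B3LYP-D3(BJ)/def2-SVP in the gas phase. Beside that stands a reaction energy in electronic energy between the minima at the two ends of the path at ωB97M-V/def2-TZVP//B3LYP-D3(BJ)/def2-SVP in the gas phase that comes to 4.0 kcal/mol. And the shift for the climb? Write it down next to the others: set against B3LYP-D3(BJ)/def2-SVP, ωB97M-V/def2-TZVP//B3LYP-D3(BJ)/def2-SVP raises the barrier, counted from the minimum at the reactant end of the path, by 4.5 kcal/mol, both in electronic energy in the gas phase.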